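Two bonds have to be made in `[CH:3]#[N+:5][CH2-:9].C1CC1[CH:1]=[CH2:7]>>C1CC1[C@@H:1]1[CH2:9][N:5]=[CH:3][CH2:7]1`, C3-C7 and C9-C1, and none has to be broken outright. C7-C1 drops to a single bond, C3-N5 drops from a triple to a double bond, and the three-membered ring stays attached to C1. On the left, N5 carries the positive formal charge and C9, a methylene end, carries the negative one. C3 and C9 are the two ends of the chain through N5, and C7 and C1 are the two carbons of the alkene. Joining end to end closes a ring of five atoms: C1, C9, N5, C3 and C7.

The step drawn here, read from left to right, is a 1,3-dipolar cycloaddition of a nitrile ylide to an alkene.

The practical question is the height of the barrier, and a barrier always belongs to some level of theory. The saddle point and the minima on both sides were optimised at B3LYP-D3(BJ)/def2-SVP in gas phase. Every other level here is a single point on those geometries. How high is the barrier at the level that found the geometries? What do the other levels give? What reaction energy goes with each level? And how large is each shift against the geometry's own level, and in which direction?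

For the numbers that come, unless something else is named, an energy here is an electronic energy at B3LYP-D3(BJ)/def2-SVP in the gas phase and a barrier is counted from the separated molecules. The starting figure from the calculation is a barrier that comes to 6.2 kcal/mol above the separated molecules, in electronic energy at B3LYP-D3(BJ)/def2-SVP in the gas phase. The first single point to look at gives a barrier that comes to 12.2 kcal/mol above the separated molecules, in electronic energy at B3LYP/def2-SVP//B3LYP-D3(BJ)/def2-SVP in the gas phase. Another method on that basis set gives a barrier that comes to 8.2 kcal/mol above the separated molecules, in electronic energy at ωB97X-D/def2-SVP//B3LYP-D3(BJ)/def2-SVP in the gas phase. The next basis set under that method brings a barrier that comes to 9.9 kcal/mol above the separated molecules, in electronic energy at ωB97X-D/def2-TZVP//B3LYP-D3(BJ)/def2-SVP in the gas phase. A third basis set under it brings a barrier that comes to 8.6 kcal/mol above the separated molecules, in electronic energy at ωB97X-D/6-311+G(d,p)//B3LYP-D3(BJ)/def2-SVP in the gas phase. The remaining level gives a barrier that comes to 8.8 kcal/mol above the separated molecules, in electronic energy at ωB97M-V/def2-TZVP//B3LYP-D3(BJ)/def2-SVP in the gas phase.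

Now the whole step, from the separate starting molecules to the ring, in the same order of levels. The level that found the geometries gives a reaction energy that comes to -69.3 kcal/mol between the separate, relaxed molecules of the two sides, in electronic energy at B3LYP-D3(BJ)/def2-SVP in the gas phase. The first single point has a reaction energy that comes to -63.5 kcal/mol between the separate, relaxed molecules of the two sides, in electronic energy at B3LYP/def2-SVP//B3LYP-D3(BJ)/def2-SVP in the gas phase. The next one has a reaction energy that comes to -78.6 kcal/mol between the separate, relaxed molecules of the two sides, in electronic energy at ωB97X-D/def2-SVP//B3LYP-D3(BJ)/def2-SVP in the gas phase. Its neighbour with the next basis set has a reaction energy that comes to -74.4 kcal/mol between the separate, relaxed molecules of the two sides, in electronic energy at ωB97X-D/def2-TZVP//B3LYP-D3(BJ)/def2-SVP in the gas phase. The third basis set brings a reaction energy that comes to -76.5 kcal/mol between the separate, relaxed molecules of the two sides, in electronic energy at ωB97X-D/6-311+G(d,p)//B3LYP-D3(BJ)/def2-SVP in the gas phase. The remaining level gives a reaction energy that comes to -75.7 kcal/mol between the separate, relaxed molecules of the two sides, in electronic energy at ωB97M-V/def2-TZVP//B3LYP-D3(BJ)/def2-SVP in the gas phase.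

A chemist reading a paper has to ask which level stands behind a barrier, so the shifts come one at a time. Start with the dispersion term: at B3LYP-D3(BJ)/def2-SVP, in electronic energy, the D3(BJ) dispersion term lowers the barrier, counted from the separated molecules, by 6.0 kcal/mol. In electronic energy in the gas phase, the change from B3LYP-D3(BJ)/def2-SVP to ωB97X-D/def2-SVP//B3LYP-D3(BJ)/def2-SVP raises the barrier, counted from the separated molecules, by 2.0 kcal/mol. With the next basis set, in electronic energy in the gas phase, the change from B3LYP-D3(BJ)/def2-SVP to ωB97X-D/def2-TZVP//B3LYP-D3(BJ)/def2-SVP raises the barrier, counted from the separated molecules, by 3.7 kcal/mol. With the third, in electronic energy in the gas phase, the change from B3LYP-D3(BJ)/def2-SVP to ωB97X-D/6-311+G(d,p)//B3LYP-D3(BJ)/def2-SVP raises the barrier, counted from the separated molecules, by 2.4 kcal/mol. And for the remaining level, in electronic energy in the gas phase, the change from B3LYP-D3(BJ)/def2-SVP to ωB97M-V/def2-TZVP//B3LYP-D3(BJ)/def2-SVP raises the barrier, counted from the separated molecules, by 2.6 kcal/mol.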